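I start with what is drawn. `Cl[C:9]#[N+:7][O-:4]` has a chlorine on C9. C9 is bonded to N7, and N7 carries O4. The two ends of this molecule are C9 and O4. `COC(=O)[C:3](Br)=[CH2:5]` has a bromine and the ester group on C3. C5 is a bare methylene end. C3 and C5 are joined by the double bond. Each molecule offers two ends, so I can pair them in two ways.

I write one pairing down: `Cl[C:9]#[N+:7][O-:4].COC(=O)[C:3](Br)=[CH2:5]>>COC(=O)[C@@:3]1(Br)[C:9](Cl)=[N:7][O:4][CH2:5]1`. That is the substituted carbon at carbon path. C9-C3 forms and O4-C5 forms. I write the other pairing down: `Cl[C:9]#[N+:7][O-:4].COC(=O)[C:3](Br)=[CH2:5]>>COC(=O)[C@:3]1(Br)[O:4][N:7]=[C:9](Cl)[CH2:5]1`. That is the substituted carbon at oxygen path. C9-C5 forms and O4-C3 forms. C3-C5 drops to a single bond and C9-N7 drops from a triple to a double bond on both paths. Both products hold a five-membered ring. The fork comes down to one thing: which end, C9 or O4, meets C3.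

Before any number, I take up the forecaster's reasoning. The forecaster reasoned that the orbitals of the alkene would be concentrated on C5. It reasoned that C9 would bond most strongly at that open methylene. Two substituted ends would be forced together at C9-C3 on the substituted carbon at carbon path. The forecaster thought that the small O4 would reach C3 at a lower price on the other path. The forecaster argued that orbital matching and relief at C3 should point the same way. The forecaster expected that the substituted carbon at oxygen path would have the lower barrier, and it guessed a size for the gap.

Energies next: the level is ωB97M-V/def2-TZVP//B3LYP-D3(BJ)/def2-SVP in the gas phase and the energies are given in electronic energy, unless something else is named; a barrier is counted from the separated molecules. The blind forecast that the substituted carbon at oxygen path would have the lower barrier holds: the barrier in electronic energy above the separated molecules at ωB97M-V/def2-TZVP//B3LYP-D3(BJ)/def2-SVP in the gas phase on the substituted carbon at oxygen path, 7.1 kcal/mol, is lower than that on the substituted carbon at carbon path, 8.8 kcal/mol. The blind forecast of 2.5 kcal/mol for the gap by which the substituted carbon at oxygen path would lie below the other, both barriers taken in electronic energy above the separated molecules at ωB97M-V/def2-TZVP//B3LYP-D3(BJ)/def2-SVP in the gas phase, came out 0.8 kcal/mol too large, which counts as a hit.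

Now I go to the saddle points. How far have the new bonds come on each path? By bond order is meant the Wiberg bond order in the IAO basis, at B3LYP-D3(BJ)/def2-SVP. I begin with the substituted carbon at carbon path. The optimised structure has lengths of 2.29 Å for C9-C3 and 2.20 Å for O4-C5 at the transition state of the substituted carbon at carbon path. At this point the two forming bonds have made 26% of their change in bond order on average. At the transition state of the substituted carbon at carbon path, O4-C5 and C9-C3 are about equally far along.

I turn to the substituted carbon at oxygen path and repeat the reading. The calculation finds lengths of 2.20 Å for C9-C5 and 2.54 Å for O4-C3 at the transition state of the substituted carbon at oxygen path. The two forming bonds have made 21% of their change in bond order on average.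

Now I put the paths next to each other. The barriers come first. The barrier in electronic energy above the separated molecules at ωB97M-V/def2-TZVP//B3LYP-D3(BJ)/def2-SVP in the gas phase of the substituted carbon at oxygen path lies 1.7 kcal/mol below that of the substituted carbon at carbon path. I commit to that: the substituted carbon at oxygen path is favoured over the substituted carbon at carbon path, of the paths computed.

What sets the two saddle points apart? I check how evenly the two new bonds grow on each path. The synchronicity at the transition state of the substituted carbon at carbon path, 0.92, is larger than that at the transition state of the substituted carbon at oxygen path, 0.66. Where do they stand along the path? The transition state is early in both paths.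

And the products? I compare the two ring systems with the separate molecules they came from. The reaction energy in electronic energy between the separate, relaxed molecules of the two sides at ωB97M-V/def2-TZVP//B3LYP-D3(BJ)/def2-SVP in the gas phase on the substituted carbon at carbon path, -55.5 kcal/mol, is higher than that on the substituted carbon at oxygen path, -60.3 kcal/mol.

One more comparison of barriers remains. The barrier in electronic energy above the separated molecules at B3LYP-D3(BJ)/def2-SVP in the gas phase on the substituted carbon at oxygen path, 1.7 kcal/mol, is lower than that on the substituted carbon at carbon path, 4.0 kcal/mol.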